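`CCC[C:1](=[C:7]=[O:8])[C:2](C)=[O:4].CO[C:9]#[CH:6]>>CCC[c:1]1[c:7](=[O:8])[c:9](OC)[cH:6][o:4][c:2]1C`

`CCC[C:1](=[C:7]=[O:8])[C:2](C)=[O:4].C[C:9]#[CH:6]>>CCC[c:1]1[c:7](=[O:8])[c:9](C)[cH:6][o:4][c:2]1C`

The two reactions shown share their class: either one, taken from left to right as drawn, is a [4+2] cycloaddition of an alpha-oxoketene with an alkyne to a 4H-pyran-4-one.

The single change between the two reactions is the group on C9: a methoxy group, bound through its oxygen, in the methoxy member, and a methyl group in the methyl member. On the left-hand side of each reaction stand two molecules: the alpha-oxoketene, in which C1 is double-bonded to C7, which carries O8, and singly bonded to C2, which is double-bonded to O4; and a terminal alkyne, with C9 triple-bonded to C6, which bears hydrogen. On the right-hand side of each stands one molecule, a pyranone whose six-membered ring runs O4, C2, C1, C7, C9, C6. The right-hand side has two bonds that the left-hand side lacks, O4-C6 and C7-C9, and no link between two atoms is gone. Four bonds keep their atoms and change as drawn: O4-C2 and C1-C7 each drop to a single bond, C2-C1 rises to a double bond, and C6-C9 drops from a triple to a double bond. The changed group sits directly on C9, an atom whose bonds change: on the left at the substituted end of the alkyne, on the right on the ring between C7 and C6.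

Both reaction energies are defined alike: the difference between the separate, relaxed molecules of the two sides, with the left-hand side subtracted; the structures of reactants and products were optimised once, at B3LYP-D3(BJ)/def2-SVP, and both levels use them; the reaction energies compared are electronic ones, for the gas phase; reaction energies are ranked with their signs, the more negative being the lower, and not ranked at 1.0 kcal/mol or less apart. Taken at B3LYP-D3(BJ)/def2-SVP, the reaction energy is -67.4 kcal/mol in the methoxy member's case and -63.6 kcal/mol in the methyl member's, so that the methoxy member lies 3.8 kcal/mol lower. At ωB97M-V/def2-TZVP the methoxy member shows a reaction energy of -61.4 kcal/mol, the methyl member one of -57.5 kcal/mol; the two differ by 3.9 kcal/mol, with the methoxy member the lower. The methyl member's reaction energy less the methoxy member's equals the energy of an exchange on paper, in which the methyl member's reaction runs forwards and the methoxy member's backwards. Between B3LYP-D3(BJ)/def2-SVP and ωB97M-V/def2-TZVP the shifts in reaction energy are +6.0 kcal/mol for the methoxy member, +6.1 kcal/mol for the methyl member: the difference goes from +3.8 kcal/mol to +3.9 kcal/mol, a change of 0.1 kcal/mol. For 335 counted pairs from 231 reactions of the class, by size, reaction energies shift by 6.0 kcal/mol in the median and differences change by 0.6 kcal/mol; eight in ten differences change by no more than 1.4 kcal/mol; of 218 pairs with a lower member at B3LYP-D3(BJ)/def2-SVP, that member is still the lower at ωB97M-V/def2-TZVP in 195, the other one in none, and the call is too close in 23; this pair was itself counted for the class. If a pair is a new one of this class, no correction is applied: the difference at B3LYP-D3(BJ)/def2-SVP is taken over at ωB97M-V/def2-TZVP, and eight times out of ten that misses by 1.4 kcal/mol or less; of the 218 ranked pairs the ranking survives in 195; for a single reaction energy the median shift is 6.0 kcal/mol: at least twice a difference's 0.6 kcal/mol; the counts compare one setting with the other and give no verdict on either level. The rule, applied to this pair, misses by 0.1 kcal/mol, within the 1.4 kcal/mol allowed; at B3LYP-D3(BJ)/def2-SVP as at ωB97M-V/def2-TZVP, the lower reaction energy belongs to the methoxy member.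

How often such an estimate holds was counted on some computed cases of the class; for further cases it may hold less often.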